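The bonds that have to be made and broken are read off `CC[C:6](C)(/[N:5]=[CH:2]/O)[NH2:8]>>CC/[C:6](C)=[N:5]/[CH:2](O)[NH2:8]`: C2-N8 forms and C6-N8 breaks. A class here gathers steps in which the same bonds change; in this step a carbon-nitrogen bond forms, a carbon-nitrogen bond breaks, a carbon-nitrogen single bond becomes a double bond and a carbon-nitrogen double bond becomes a single bond; its fellow members are steps that start from one molecule, from a public data set, recomputed here. Membership goes by the changing bonds and by which of them share an atom, not by what else the molecule bears; the largest member has 10 non-hydrogen atoms. The reactant is a neutral open-chain molecule of eight non-hydrogen atoms. Its quaternary carbon C6 bears four different groups: an ethyl group, a methyl group, the amino nitrogen N8 with its two hydrogens, and the imine nitrogen N5. N5 is joined to C6 by a single bond and to C2 by a double bond, and it carries no hydrogen. C2, the other end of that double bond, bears a hydroxyl group and one hydrogen. C6 and C2 are not bonded to each other; N5 is the one atom between them. The amino group passes from C6 to C2, across N5, within the one molecule. C2-N5 drops to a single bond and C6-N5 rises to a double bond. At the saddle point the reacting atoms C2, N5, C6 and N8 form a ring of four atoms. New in the product are the amino group on C2, which now bears hydroxyl, amino, N5 and one hydrogen, and the imine unit at C6, which now bears the ethyl and methyl groups and the double bond to N5. The geometries come from B3LYP-D3(BJ)/def2-SVP; the barriers, electronic energies in the gas phase, count from the minimum at the reactant end of the path. From B3LYP/def2-SVP to B3LYP-D3(BJ)/def2-SVP this step's barrier goes from 58.1 kcal/mol to 57.9 kcal/mol: by -0.2 kcal/mol. Of its class 116 steps are computed alike: for them that move has a median of -0.7 kcal/mol, and eight of ten lie between -2.3 kcal/mol and 0.0 kcal/mol: this step lies inside that span. Between B3LYP/def2-SVP and B3LYP-D3(BJ)/def2-SVP the class moves by -0.7 kcal/mol in the median, less than the scatter around it: what counts on a next step of this class computed alike is the allowance, 1.6 kcal/mol around the barrier at B3LYP/def2-SVP with the median added: it held in eight of ten or more of these steps. This step itself: 58.1 kcal/mol at B3LYP/def2-SVP against 57.9 kcal/mol at B3LYP-D3(BJ)/def2-SVP, 0.2 kcal/mol apart; with the median added 57.4 kcal/mol, 0.5 kcal/mol apart: within the allowance; here the barrier at B3LYP/def2-SVP taken as it is lies nearer than the sum. The 116 steps counted include this step.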